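Student: When somebody quotes "the barrier" for this cycloaddition, which number is meant?

Tutor: Let us begin with the structures as drawn. The ylide `C/[N+:5]([CH2-:3])=[CH:7]/C#N` has a methylene carbon C3 with a formal negative charge, bonded to the positive nitrogen N5, which bears a methyl group. N5 is doubly bonded to C7, and C7 carries a cyano group. The alkyne `C[C:8]#[CH:9]` has a methyl group on C8 and a hydrogen on C9. In the step, C7-C8 forms and C3-C9 forms, and the product `CC1=CCN(C)[C@H]1C#N` is a five-membered ring.

From the structures alone, a forecaster expected an easy addition for such a ylide. The forecaster reasoned that the cyano group steadies the ylide and should make it react less readily. It reasoned that an alkyne with only a methyl group should push the barrier up as well. For the reaction energy, the forecaster argued that two pi bonds are exchanged for two sigma bonds and that the charge separation of the ylide vanishes. It thought that the release of energy should be tempered by the loss of the cyano group's delocalisation.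

Now the convention: barriers are counted from the separated molecules; unless something else is named they are given in electronic energy, in the gas phase, at ωB97M-V/def2-TZVP//B3LYP-D3(BJ)/def2-SVP. With that fixed, the calculation gives a 4.6 kcal/mol barrier in electronic energy above the separated molecules at ωB97M-V/def2-TZVP//B3LYP-D3(BJ)/def2-SVP in the gas phase. On the height of this climb, the blind forecast of 14.0 kcal/mol for the barrier in electronic energy above the separated molecules at ωB97M-V/def2-TZVP//B3LYP-D3(BJ)/def2-SVP in the gas phase came out 9.4 kcal/mol too high. The product side comes with a reaction energy in electronic energy between the separate, relaxed molecules of the two sides at ωB97M-V/def2-TZVP//B3LYP-D3(BJ)/def2-SVP in the gas phase that comes to -76.0 kcal/mol. The blind forecast of -53.0 kcal/mol for the reaction energy in electronic energy between the separate, relaxed molecules of the two sides at ωB97M-V/def2-TZVP//B3LYP-D3(BJ)/def2-SVP in the gas phase came out 23.0 kcal/mol too high.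

The same saddle point can be counted from another starting point. The two partners form a complex on their way, and from there one finds a 9.5 kcal/mol barrier in electronic energy above the complex of the two partners at ωB97M-V/def2-TZVP//B3LYP-D3(BJ)/def2-SVP in the gas phase. At the level of the geometry itself, counted from the complex of the two partners the barrier in electronic energy at B3LYP-D3(BJ)/def2-SVP in the gas phase is 6.2 kcal/mol higher than counted from the separated molecules. Keep basis-set superposition in mind: with a double-zeta basis, partners that sit close use each other's basis functions, so the complex and the saddle point both come out a few kcal/mol too low relative to the separated molecules.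

Next, the level of theory. Side by side, with the saddle point and the minima on both sides kept as optimised at B3LYP-D3(BJ)/def2-SVP, the barrier in electronic energy above the separated molecules in the gas phase comes to 1.9 kcal/mol at B3LYP-D3(BJ)/def2-SVP, 4.5 kcal/mol at B3LYP-D3(BJ)/def2-TZVP, 0.6 kcal/mol at PBE0-D3(BJ)/def2-SVP, 2.6 kcal/mol at PBE0-D3(BJ)/def2-TZVP and 4.6 kcal/mol at ωB97M-V/def2-TZVP. Taken against the geometry's own level, going from B3LYP-D3(BJ)/def2-SVP to B3LYP-D3(BJ)/def2-TZVP//B3LYP-D3(BJ)/def2-SVP, in electronic energy in the gas phase, raises the barrier, counted from the separated molecules, by 2.6 kcal/mol. With the other functional, going from B3LYP-D3(BJ)/def2-SVP to PBE0-D3(BJ)/def2-SVP//B3LYP-D3(BJ)/def2-SVP, in electronic energy in the gas phase, lowers the barrier, counted from the separated molecules, by 1.3 kcal/mol, and going from B3LYP-D3(BJ)/def2-SVP to PBE0-D3(BJ)/def2-TZVP//B3LYP-D3(BJ)/def2-SVP, in electronic energy in the gas phase, moves the barrier, counted from the separated molecules, by 0.7 kcal/mol, which counts as about the same.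

The medium comes at the end of our tour. For the first continuum, going from the gas phase to a conductor-like polarizable continuum model of toluene at B3LYP-D3(BJ)/def2-SVP, in electronic energy, raises the barrier, counted from the separated molecules, by 1.8 kcal/mol. For the second, going from the gas phase to a conductor-like polarizable continuum model of acetonitrile at B3LYP-D3(BJ)/def2-SVP, in electronic energy, raises the barrier, counted from the separated molecules, by 3.2 kcal/mol.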